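`CC(C)(C)O/[C:7]([CH:10]=[CH2:5])=[CH:1]/[CH:9]=[CH:4]\[CH3:11]>>CC(C)(C)O[C:7](=[CH:10]/[CH3:5])/[CH:1]=[CH:9]\[CH:4]=[CH2:11]`

`Fc1ccc(/[C:7]([CH:10]=[CH2:5])=[CH:1]/[CH:9]=[CH:4]\[CH3:11])cc1>>Fc1ccc([C:7](=[CH:10]/[CH3:5])/[CH:1]=[CH:9]\[CH:4]=[CH2:11])cc1`

Read from left to right, both reactions drawn here are of one class: each is a [1,7]-sigmatropic hydrogen shift. Both the tert-butoxy member and the 4-fluorophenyl member are built on one chain of seven carbons, running C5, C10, C7, C1, C9, C4, C11. In each reactant, C10-C5, C1-C7 and C4-C9 are drawn as double bonds in alternation, C5 is a methylene end, and C11 is a methyl carbon that carries H11. In both reactions, H11-C5 forms and H11-C11 breaks. Along the chain, C10-C5 drops to a single bond, C7-C10 rises to a double bond, C1-C7 drops to a single bond, C9-C1 rises to a double bond, C4-C9 drops to a single bond, and C11-C4 rises to a double bond. The one group that is changed stands on C7: a tert-butoxy group bonded through its oxygen in the tert-butoxy member, and a 4-fluorophenyl group bonded through a ring carbon para to fluorine in the 4-fluorophenyl member. C7 forms and breaks no bond to H11; it lies two bonds from C5 and four bonds from C11. Each product keeps its group on C7, has a methyl carbon at C5 and a methylene end at C11, and carries its alternating double bonds at C7-C10, C9-C1 and C11-C4. Gaps of 1.0 kcal/mol or less are left uncalled; the geometries come from B3LYP-D3(BJ)/def2-SVP for both levels; the numbers compared are electronic energies in the gas phase; the zero of both barriers is the reactant at its lowest located minimum. The tert-butoxy member comes to a barrier of 22.9 kcal/mol at B3LYP-D3(BJ)/def2-SVP, the 4-fluorophenyl member to one of 21.8 kcal/mol; the gap is 1.1 kcal/mol, and the lower barrier is the 4-fluorophenyl member's. At ωB97M-V/def2-TZVP the barrier is 28.4 kcal/mol for the tert-butoxy member and 27.8 kcal/mol for the 4-fluorophenyl member; with 0.6 kcal/mol between the two, the barriers are too close to call. The tert-butoxy member's barrier moves by +5.5 kcal/mol from B3LYP-D3(BJ)/def2-SVP to ωB97M-V/def2-TZVP, the 4-fluorophenyl member's by +6.0 kcal/mol; the 4-fluorophenyl member's barrier less the tert-butoxy member's makes a gap of -1.1 kcal/mol before the change and of -0.6 kcal/mol after, a move of 0.5 kcal/mol. For the 164 pairs counted in this class, which 66 reactions make up, by size, the median move is 6.2 kcal/mol for a barrier and 0.5 kcal/mol for a gap, and eight gaps of ten move by 0.8 kcal/mol or less; counted over the 102 pairs whose gap is called at B3LYP-D3(BJ)/def2-SVP: the same order at ωB97M-V/def2-TZVP in 79, the other order in none, too close to call in 23; this pair is among those counted. For a further pair of this class, the estimate of the gap at ωB97M-V/def2-TZVP is the gap at B3LYP-D3(BJ)/def2-SVP, to within 0.8 kcal/mol in eight cases of ten; against a gap's 0.5 kcal/mol, a barrier's own median move is 6.2 kcal/mol: twice as much or more; these numbers are on the change of level alone, not on how true either level is. This pair's gap moves by 0.5 kcal/mol, within the 0.8 kcal/mol that eight of ten keep; the 4-fluorophenyl member has the lower barrier at B3LYP-D3(BJ)/def2-SVP; at ωB97M-V/def2-TZVP the two are too close to call.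

How often such an estimate holds was counted on some computed cases of the class; for further cases it may hold less often.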